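`[N-:4]=[N+:5]=[O:3].COC(OC)[CH:7]=[C:6](C)C`

Let us begin with what sits on the reacting atoms. In the alkene, C6 carries two methyl groups and no hydrogen. C7, its partner across the double bond, carries one hydrogen and is joined to a carbon that bears two methoxy groups. In nitrous oxide we have a chain of three atoms: N5 in the middle with a formal positive charge, N4 at one end with a formal negative charge, and O3 at the other end. So the two ends of the chain are different atoms, and the two alkene carbons are differently substituted.

Here is the step as we draw it on the board: `[N-:4]=[N+:5]=[O:3].COC(OC)[CH:7]=[C:6](C)C>>COC(OC)[C@H:7]1[N:4]=[N:5][O:3][C:6]1(C)C`. The step drawn here, read from left to right, is a 1,3-dipolar cycloaddition of nitrous oxide to an alkene. Two bonds form, O3-C6 and N4-C7. O3 ends up on the carbon with the two methyl groups, and N4 on the carbon with the hydrogen. C6-C7 drops to a single bond, and so does O3-N5. The drawn product holds a five-membered ring, and it keeps a double bond between the two nitrogens. Both methoxy groups stay where they are, on the carbon next to C7.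

We want energies and bond orders on this, so we fix our terms. For the energies, unless the sentence names something else, read every energy as electronic energy at B3LYP-D3(BJ)/def2-SVP in the gas phase and every barrier as measured from the complex of the two partners. For the bonds, the charges are IAO charges and the bond orders are of Wiberg's kind, in the IAO basis.

Where does the transition state lie? The transition state is reached at 43% of the stretch of the path in which the bonds change. Judged by how far the bond changes have come at the transition state, 39% on average (under 40% early, over 60% late), the transition state is early; the per cent of the stretch says where it lies on the way, which is another measure. Now, at that point, let us look at O3 with C6, and N4 with C7. 43% into the stretch of the path in which the bonds change, the electronic energy at B3LYP-D3(BJ)/def2-SVP in the gas phase stands at 27.4 kcal/mol above the complex of the two partners; O3-C6 is 2.13 Å long (bond order 0.29), N4-C7 is 2.01 Å long (0.44).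

How high is the barrier? The calculation gives a 27.4 kcal/mol barrier at B3LYP-D3(BJ)/def2-SVP in the gas phase, in electronic energy, above the complex of the two partners. Beside it stands a 31.4 kcal/mol barrier at ωB97M-V/def2-TZVP//B3LYP-D3(BJ)/def2-SVP in the gas phase, in electronic energy, above the complex of the two partners. Along the path the bonds change in one stage.

Then we stay with the same two atom pairs, O3 with C6 and N4 with C7, and walk on along the path. 95% into the stretch of the path in which the bonds change, the electronic energy at B3LYP-D3(BJ)/def2-SVP in the gas phase stands at 4.2 kcal/mol above the complex of the two partners; O3-C6 is 1.63 Å long (bond order 0.78), N4-C7 is 1.54 Å long (0.93). The path goes on beyond the point at 95% of that stretch: the energy there is still 5.4 kcal/mol above the minimum at the product end of the path. The calculation finds a reaction energy of -1.2 kcal/mol at B3LYP-D3(BJ)/def2-SVP in the gas phase, in electronic energy, between the minima at the two ends of the path.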